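Notes for later, reading the groups at the reacting atoms straight off the drawing: `CC/[N:7]=[C:8](\COC(C)=O)[N:6](C)[C:4](C)=O>>CC[N:7](/[C:8](COC(C)=O)=[N:6]/C)[C:4](C)=O`. The step drawn here, read from left to right, is a 1,3-shift of an acyl group between the two nitrogens of an amidine. On the left, N6 carries a methyl group and an acetyl group and is singly bonded to C8. The acetyl carbon is C4, which bears a methyl group and a carbonyl oxygen. N7 carries an ethyl group and is doubly bonded to C8. Besides its two nitrogens, C8 bears a methylene group that leads through oxygen to an acetate ester. The reactant is an amidine with the acetyl group on its methylated nitrogen, and the product is its isomer with the acetyl group on the ethylated nitrogen. Neither molecule has a ring or a formal charge. C4-N7 forms and C4-N6 breaks, as C4 passes from N6 to N7. N6-C8 rises to a double bond, and C8-N7 drops to a single bond. On the right, N7 is bonded to three carbons: C8, C4 and the ethyl carbon. N6 is bonded to C8 and its methyl carbon. Every structure stays as optimised in the gas phase; a solvent model changes the energy alone; barriers are heights above the reactant at its lowest located minimum; the level is B3LYP-D3(BJ)/def2-SVP throughout, and the kind of energy is electronic. This step's barrier stands at 31.4 kcal/mol in the gas phase and at 30.0 kcal/mol in a conductor-like polarizable continuum model of acetonitrile, and the shift is -1.4 kcal/mol. In the class as counted, 86 steps, the shift of the barrier has -2.1 kcal/mol as its median and -3.8 kcal/mol to -0.8 kcal/mol as the span of eight in ten; this step, itself counted, lies within that span. Where a further step of this class comes in, the class's rule gives that step's barrier in the conductor-like model of acetonitrile as the one in the gas phase less 2.1 kcal/mol; the margin that goes with the estimate is 1.7 kcal/mol, the farthest that the span runs from its median; such a margin leaves the continuum model's own error aside; the margin of this class is larger than half of its median shift (1.7 kcal/mol against 2.1 kcal/mol): in eight of ten counted steps the barrier shifts the same way, by -3.8 kcal/mol at one end and -0.8 kcal/mol at the other. Carried out on this step, the rule gives 31.4 kcal/mol less 2.1 kcal/mol, that is 29.3 kcal/mol, and the calculation in the conductor-like model of acetonitrile has 30.0 kcal/mol, so that 0.7 kcal/mol lies between the two, inside the margin; had nothing been taken off, 1.4 kcal/mol would lie between the two.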